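What happens in the step `CCC/[C:7](C)=[S+:1]/[O-:2].COC(=O)[CH:5]=[CH2:9]>>CCC[C@:7]1(C)[S:1][O:2][C@H:5](C(=O)OC)[CH2:9]1`, and how high is its barrier in the calculation?

The ring in which the bonds change has five atoms at the saddle point: C7, S1, O2, C5 and C9. Three of them come from `CCC/[C:7](C)=[S+:1]/[O-:2]`. There C7 carries a methyl group and a propyl group and is doubly bonded to S1. S1 bears the formal positive charge and is singly bonded to O2, which bears the formal negative charge. The chain of these three atoms has C7 and O2 as its ends, with S1 between them. The other two ring atoms come from `COC(=O)[CH:5]=[CH2:9]`, where C5 and C9 share a double bond. C5 carries the methyl ester group and one hydrogen, and C9 is the methylene end.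

The drawn product gives the pairing of the ends. C7 meets the methylene end, so C7-C9 forms. O2 meets the carbon that bears the ester group, so O2-C5 forms. In the same step C7-S1 drops to a single bond and C9-C5 drops to a single bond. The formal charges are gone in `CCC[C@:7]1(C)[S:1][O:2][C@H:5](C(=O)OC)[CH2:9]1`, where S1 has single bonds to C7 and O2, and O2 has single bonds to S1 and C5. This product is a neutral five-membered ring of one sulfur, one oxygen and three carbons. C7 and C5 are its two stereocentres as drawn. The transition state has the shape that the calculation calls endo, with the ester carbonyl group s-cis to the reacting C9-C5 double bond.

Each number in a solvent rests on single points at the gas-phase geometries, in electronic energy at B3LYP-D3(BJ)/def2-SVP, and is set against the gas phase; the barrier is counted from the complex of the two partners; up to 0.5 kcal/mol counts as about the same. For this saddle point the calculation gives a barrier of 17.5 kcal/mol in the gas phase. The conductor-like model lowers the barrier by 0.1 kcal/mol in acetonitrile and lowers it by 0.1 kcal/mol in toluene: both count as about the same as in the gas phase. SMD lowers the barrier by 0.6 kcal/mol in acetonitrile and lowers it by 0.6 kcal/mol in toluene. For each solvent the two continuum models, the conductor-like one and SMD, give barriers within 0.5 kcal/mol of each other. By charge is meant the IAO charge. The labelled atoms are C7, S1 and O2 of the first partner and C5 and C9 of the second: at them C7-C9 forms, O2-C5 forms, C7-S1 drops to a single bond, C9-C5 drops to a single bond, and S1-O2 is drawn single on both sides of the reaction. At the transition state the labelled atoms bear 0.40 e less charge, signs aside, than at the reactant end of the path. Take 100 steps computed alike whose labelled atoms bear over 0.10 e less charge, signs aside, at the transition state: acetonitrile in the conductor-like model lowers the barrier in 30 of them, leaves it about the same in 35 and raises it in 35; this step is among the 35 with about the same barrier; in SMD acetonitrile lowers this step's barrier.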